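The reactant end of the path holds two molecules, and the step as drawn is `C[C:3]#[N+:6][O-:1].COC[C:4]#[N:8]>>COC[c:4]1[o:1][n:6][c:3](C)[n:8]1`.

As drawn, from left to right, this step is a 1,3-dipolar cycloaddition of a nitrile oxide to a nitrile.

In the nitrile oxide, C3 carries a methyl group and is joined by a triple bond to N6. N6 bears a positive formal charge and holds O1, which bears a negative one. N6 therefore stands between the two outer atoms of this unit, C3 and O1. In the nitrile, C4 carries the methoxymethyl group and is joined by a triple bond to N8, and these two atoms are the ones open to the other molecule. Two bonds form: C3-N8 links the carbon of the nitrile oxide to the nitrogen of the nitrile, and O1-C4 links the oxygen of the nitrile oxide to the carbon of the nitrile.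

The product as drawn carries a five-membered ring and no formal charge. Its ring atoms run O1, N6, C3, N8, C4 and back to O1, with the methyl group on C3 and the methoxymethyl group on C4. C3-N6 and N8-C4 are triple bonds on the reactant side and bonds of the ring on the product side.

For the path itself, energies are given in electronic energy at B3LYP-D3(BJ)/def2-SVP in the gas phase, unless something else is named, and a barrier is counted from the complex of the two partners. Throughout, bond orders are Wiberg bond orders in the IAO basis.

Where on the way from the reactant end to the product end does the transition state lie? The transition state comes at 32% of the stretch of the path in which the bonds change. How far have the bond changes come there? Judged by how far the bond changes have come at the transition state, 23% on average (under 40% early, over 60% late), the transition state is early; the per cent of the stretch says where it lies on the way, which is another measure. What are the lengths and orders of C3-N8 and O1-C4 at this saddle point? At 32% of the stretch of the path in which the bonds change the electronic energy at B3LYP-D3(BJ)/def2-SVP in the gas phase is 18.2 kcal/mol above the complex of the two partners, with C3-N8 at 2.04 Å (bond order 0.32), O1-C4 at 2.19 Å (0.23). How high is the barrier to it? The calculation gives a barrier in electronic energy above the complex of the two partners at B3LYP-D3(BJ)/def2-SVP in the gas phase that comes to 18.2 kcal/mol. Beside it stands a barrier in electronic energy above the complex of the two partners at ωB97M-V/def2-TZVP//B3LYP-D3(BJ)/def2-SVP in the gas phase that comes to 18.8 kcal/mol. The path has a single stage.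

What are the lengths and orders of C3-N8 and O1-C4 on the product side of the barrier? At 74% of the stretch of the path in which the bonds change the electronic energy at B3LYP-D3(BJ)/def2-SVP in the gas phase is 10.7 kcal/mol below the complex of the two partners, with C3-N8 at 1.53 Å (bond order 0.98), O1-C4 at 1.77 Å (0.72). The point at 74% of that stretch is not the path's end: its energy stands 35.2 kcal/mol above the minimum at the product end of the path. The whole step comes out with a -45.9 kcal/mol reaction energy in electronic energy between the minima at the two ends of the path at B3LYP-D3(BJ)/def2-SVP in the gas phase.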